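In the reactant `C[CH:4](C)[C:5](=O)[C:3]#[C:6]N` the carbonyl carbon C5 carries three neighbours: its oxygen, the isopropyl carbon C4 with two methyl groups, and the alkyne carbon C3. C3 is triply bonded to C6, and C6 bears the amino group. In the product `C[CH:4](C)[C:3]([C-:6]=[NH2+])=[C:5]=O` the isopropyl carbon stands on C3. The bond C4-C3 forms and the bond C4-C5 breaks, which leaves C5 attached to its oxygen and to C3 alone. As drawn, C5-C3 and the bond from C6 to nitrogen each rise to a double bond and C3-C6 drops to a single bond, while C6 takes a formal negative charge and the nitrogen a formal positive one. The three reacting atoms C3, C4 and C5 make up a three-membered ring at the transition state. Nothing leaves the molecule and nothing joins it.

From these structures the forecaster pictured a shift of an alkyl group between neighbouring carbons. The forecaster reasoned that the migrating carbon would have to pass through a bridged arrangement, bonded in part to both carbons at once. On account of that bridge it expected the two bond changes to go together, and it expected no resting place on the way, so that the path would run in one stage over one saddle. The forecaster thought such a migration onto a triple bond should be costly. It expected the secondary carbon and the amino group to ease the shift somewhat, yet the barrier should still be high among shifts of this kind. The forecaster argued that a product with separated charges should lie high in energy, so that the transition state would be late.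

Two conventions come before the path is followed. For the energies, unless something else is named, an energy here is an electronic energy at B3LYP-D3(BJ)/def2-SVP in the gas phase, and a barrier is counted from the minimum at the reactant end of the path. For the bonds, bond orders are Wiberg bond orders in the IAO basis.

The place to look on the climb is the isopropyl carbon between its two partners: at 27% of the stretch of the path in which the bonds change the electronic energy at B3LYP-D3(BJ)/def2-SVP in the gas phase is 44.6 kcal/mol above the minimum at the reactant end of the path, with C4-C3 at 2.15 Å (bond order 0.20), C4-C5 at 1.90 Å (0.54). What comes next is the top of the profile. There the calculation gives a 48.5 kcal/mol barrier in electronic energy above the minimum at the reactant end of the path at B3LYP-D3(BJ)/def2-SVP in the gas phase. On the same geometry it gives a 52.2 kcal/mol barrier in electronic energy above the minimum at the reactant end of the path at ωB97M-V/def2-TZVP//B3LYP-D3(BJ)/def2-SVP in the gas phase. On the height of the barrier: the blind forecast of 48.0 kcal/mol for the barrier in electronic energy above the minimum at the reactant end of the path at B3LYP-D3(BJ)/def2-SVP in the gas phase was 0.5 kcal/mol too low, which counts as a hit.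

Where on the path does this summit stand? According to the calculation, the transition state lies at 36% of the stretch of the path in which the bonds change. On the position of the transition state: the blind forecast that the transition state would be late does not hold: judged by how far the bond changes have come, the transition state is central.

How do the two bonds of C4 share the path? For the bond that is given up, C4-C5 reaches half of its change at 30% of the stretch of the path in which the bonds change. For the bond that is made, C4-C3 reaches half of its change at 44% of that stretch. On the sequence: the blind forecast that the two bonds would change together along the path has the numbers leaning against it: they put the breaking of C4-C5 ahead, though not by enough on every measure for a firm call.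

Beyond the summit the question is whether the profile shows any further feature on the way to the product. On the shape of the path: the forecast that the path would run in one stage holds: the path has a single stage.

What remains is to see where C4 stands at the product end of the stretch: at 99% of the stretch of the path in which the bonds change the electronic energy at B3LYP-D3(BJ)/def2-SVP in the gas phase is 18.8 kcal/mol above the minimum at the reactant end of the path, with C4-C3 at 1.56 Å (bond order 0.90), C4-C5 at 2.32 Å (0.05).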